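The forecaster could see the two structures, the bonds that change, the level and the medium. It could see no number from the calculation. The step is `C[C@@:9]([CH3:8])([O-:5])[C:6](C1CC1)=[O:3]>>C[C:9](=[O:5])[C@:6](C1CC1)([CH3:8])[O-:3]`. As drawn, from left to right, this step is an alpha-ketol rearrangement of an alkoxide, a carbon group passing from the carbinol carbon to the carbonyl carbon.

On the left, C9 bears O5 with the negative charge, the methyl group C8 and a second methyl group, and it is joined to C6, which carries the cyclopropyl group and the carbonyl oxygen O3. On the right, C9 is a carbonyl carbon, and C6 bears C8, the cyclopropyl group and the negatively charged O3. C8-C6 forms and C9-C8 breaks, while O5-C9 rises to a double bond and C6-O3 drops to a single bond. The drawings leave three things open: how high the step lies, how long the two changing bonds are at the transition state, and where that transition state stands on the path.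

The forecaster reasoned that the negative charge on O5 would push electron density into the breaking bond, while the carbonyl at C6 would pull the methyl group in. It pictured the methyl group travelling between C9 and C6 as a bridged fragment. The forecaster argued that a methyl group would be a poor migrating group because it would offer no pi system or low-lying orbital for three-centre bonding. It reasoned that the barrier should lie above what a hydride or phenyl shift would need. It expected the conjugation between the carbonyl and the cyclopropyl ring to be lost in the step. With a tertiary alkoxide on each side, the step should be close to balanced in energy or slightly uphill. That should place C8 roughly equidistant from C9 and C6 in a bridged geometry. The forecaster concluded that the transition state should be essentially central, with C8-C6 slightly shorter than C9-C8.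

The calculation can now speak to each of these points. For the energies, the level is ωB97M-V/def2-TZVP//B3LYP-D3(BJ)/ma-def2-SVP (with p functions on hydrogen) in a conductor-like polarizable continuum model of water and the energies are given in electronic energy, unless something else is named; a barrier is counted from the reactant at its lowest located minimum; the geometries were optimised in that medium too.

For the step as drawn, the calculation arrives at a 25.1 kcal/mol barrier in electronic energy above the reactant at its lowest located minimum at ωB97M-V/def2-TZVP//B3LYP-D3(BJ)/ma-def2-SVP (with p functions on hydrogen) in a conductor-like polarizable continuum model of water. The blind forecast of 26.0 kcal/mol for the barrier in electronic energy above the reactant at its lowest located minimum at ωB97M-V/def2-TZVP//B3LYP-D3(BJ)/ma-def2-SVP (with p functions on hydrogen) in a conductor-like polarizable continuum model of water came out 0.9 kcal/mol too high, which counts as a hit. The step as a whole comes with a 1.4 kcal/mol reaction energy in electronic energy between the separate, relaxed molecules of the two sides at ωB97M-V/def2-TZVP//B3LYP-D3(BJ)/ma-def2-SVP (with p functions on hydrogen) in a conductor-like polarizable continuum model of water.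

The geometry comes next, beginning on the breaking side. There the path starts with C9-C8 measuring 1.55 Å at the reactant end of the path and then comes to C9-C8 measuring 2.15 Å at the transition state. The forecast of 2.10 Å for C9-C8 came out 0.05 Å too short, which counts as a hit. Read from the other end, the path has C8-C6 measuring 1.55 Å at the product end of the path and then C8-C6 measuring 2.11 Å at the transition state. The forecast of 2.05 Å for C8-C6 came out 0.06 Å too short, which counts as a hit. C8-C6 at the transition state, 2.11 Å, is shorter than C9-C8, 2.15 Å.

Lengths alone leave open how far the bonding has changed. By bond order is meant the Wiberg bond order in the IAO basis, by charge the IAO charge, at B3LYP-D3(BJ)/ma-def2-SVP (with p functions on hydrogen). The two bonds to the migrating carbon carry a bond order of 0.37 for C8-C6 at the transition state and a bond order of 0.34 for C9-C8. The two carbon-oxygen bonds stand at a bond order of 1.47 for O5-C9 and a bond order of 1.44 for C6-O3.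

The charges on the three carbons of the shift can be read in the same way. The migrating carbon has -0.42 e on C8 at the reactant end of the path and then -0.52 e on C8 at the transition state. The carbon it leaves has 0.23 e on C9 at the reactant end of the path and then 0.32 e on C9 at the transition state. The carbon that receives it has 0.36 e on C6 at the reactant end of the path and then 0.30 e on C6 at the transition state.

Progress along each bond can be stated directly. C8-C6 has covered 38% of the way to its product bond order, and C9-C8 has covered 65% of the way to its product bond order. At the transition state, C9-C8 is further along than C8-C6. On average the two forming and breaking bonds stand at 52% of their change in bond order at the transition state, and the calculation assigns a synchronicity of 0.74 at the transition state. The path has a single stage. On the place of the saddle point along that path, the blind forecast that the transition state would be central holds: the saddle point is central.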